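Groups at the reacting atoms come first. In `C[C:10]1=[C:5](c2ccc(C#N)cc2)[CH2:6][CH:1]=[CH:3][CH2:11]1` the reacting carbons are C6 and C11, two methylene carbons of the ring, and two ring atoms separate them on each side. C6 is bonded to C5, which carries a para-cyanophenyl group. C11 is bonded to C10, which carries a methyl group. C5 and C10 are the two ends of one ring double bond. The other ring neighbours of C6 and C11 are C1 and C3, the two ends of the second ring double bond, and each of those bears one hydrogen. Drawn in full, the step is `C[C:10]1=[C:5](c2ccc(C#N)cc2)[CH2:6][CH:1]=[CH:3][CH2:11]1>>C[c:10]1[c:5](-c2ccc(C#N)cc2)[cH:6][cH:1][cH:3][cH:11]1.[H][H]`. As drawn, from left to right, this step is a loss of dihydrogen from a cyclohexa-1,4-diene to an arene.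

Left side: one molecule, a six-membered carbon ring with two double bonds. Right side: two molecules. One is `C[c:10]1[cH:11][cH:3][cH:1][cH:6][c:5]1-c1ccc(C#N)cc1`, two benzene rings joined by one single bond, with the methyl group on C10 ortho to that link and the cyano group para to it on the other ring. The other is `[H][H]`, dihydrogen.

The new bond is H6-H11, made from one hydrogen of C6 and one hydrogen of C11. Two bonds break: C6-H6 and C11-H11. On the right, C6 and C11 each bear one hydrogen. C6-C5, C6-C1, C10-C11 and C11-C3, drawn single on the left, gain double-bond character. C5-C10 and C3-C1, drawn double on the left, become bonds of the benzene ring.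

Both levels are run on one set of geometries, from B3LYP-D3(BJ)/def2-SVP; the energies are electronic, in the gas phase; by reaction energy is meant the difference between the separate, relaxed molecules of the two sides. The reaction energy of this step is -2.2 kcal/mol at B3LYP/def2-SVP, -1.0 kcal/mol at B3LYP-D3(BJ)/def2-SVP: a shift of +1.2 kcal/mol. Within the class, over 117 counted steps, shifts run from +1.2 kcal/mol to +1.9 kcal/mol in eight cases of ten, with a median of +1.3 kcal/mol; this step is among those counted and lies at the lower end of that span. Given a further step of the class, the reaction energy at B3LYP-D3(BJ)/def2-SVP is estimated as the one at B3LYP/def2-SVP plus 1.3 kcal/mol; 0.6 kcal/mol is the margin (how far that span reaches from its median); it is the shift's spread that the margin measures: how near either level comes to the true value is another matter. Applied to this step, the rule turns -2.2 kcal/mol into -0.9 kcal/mol (plus 1.3 kcal/mol); at B3LYP-D3(BJ)/def2-SVP the calculation gives -1.0 kcal/mol; the two values lie 0.1 kcal/mol apart, inside the margin.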